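`CO[C:7]#[CH:6].C1CO[BH:1]O1`

A methoxy group sits on C7 of the triple bond, and C6 at the other end carries one hydrogen. B1 stands between two ring oxygens and bears H1, its only other substituent. The reaction as drawn is `CO[C:7]#[CH:6].C1CO[BH:1]O1>>CO/[CH:7]=[CH:6]/[B:1]1OCCO1`. On the right, C6 and C7 are joined by a double bond, with B1 on C6 and the former H1 on C7. The methoxy group stays on C7, and the two ring oxygens stay on B1. So C6-B1 forms, C7-H1 forms, and B1-H1 breaks.

The step drawn here, read from left to right, is a hydroboration of an alkyne by a free monomeric borane, boron and hydrogen adding to one side over four centres.

From these structures one would expect a slow step. The forecaster reasoned that the two oxygens on B1 would make boron a weak Lewis acid. It reasoned that the methoxy group on C7 would push electron density onto C6 and offset part of that weakness. The forecaster inferred its barrier from this balance. The forecaster pictured one concerted event over a single transition state. The empty orbital on boron should engage the triple bond first, with C6-B1 forming appreciably before C7-H1. The hydrogen should then migrate from B1 to C7. Staggered bond formations should give a path in two stages, boron-carbon contact and then hydride delivery. A largely formed C6-B1 and a partly transferred hydrogen should make the transition state central.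

Now to the path itself, from the reactant end onward. What follows is electronic energy at B3LYP-D3(BJ)/def2-SVP in the gas phase wherever nothing else is named, with each barrier counted from the complex of the two partners. Bond orders are Wiberg bond orders in the IAO basis.

Where does the transition state lie? The transition state comes at 43% of the stretch of the path in which the bonds change. The atoms to look at there are C6, B1, C7 and H1. 43% into the stretch of the path in which the bonds change, the electronic energy at B3LYP-D3(BJ)/def2-SVP in the gas phase stands at 31.2 kcal/mol above the complex of the two partners; C6-B1 is 1.72 Å long (bond order 0.60), C7-H1 is 1.77 Å long (0.14), B1-H1 is 1.28 Å long (0.69).

How do the bonds compare at that saddle point? C6-B1 is further along than C7-H1 at the transition state, and at the transition state, B1-H1 is less advanced than C6-B1. The blind forecast that the transition state would be central does not hold: judged by how far the bond changes have come at the transition state, 33% on average (under 40% early, over 60% late), the transition state is early; the per cent of the stretch says where it lies on the way, which is another measure.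

Do the bonds change together or one after the other? C6-B1 reaches half of its change at 38% of the stretch of the path in which the bonds change; C7-H1 reaches half of its change at 55% of that stretch; B1-H1 reaches half of its change at 52% of that stretch. The blind forecast that C6-B1 would change before C7-H1 along the path has the numbers leaning in its favour: they put C6-B1 ahead, though not by enough on every measure for a firm call. As to the form of the path, the forecast that the path would run in two stages does not hold: along the path the bonds change in one stage.

How high is the barrier? The calculation gives a barrier in electronic energy above the complex of the two partners at ωB97M-V/def2-TZVP//B3LYP-D3(BJ)/def2-SVP in the gas phase that comes to 30.6 kcal/mol. Beside it stands a barrier in electronic energy above the complex of the two partners at B3LYP-D3(BJ)/def2-SVP in the gas phase that comes to 31.2 kcal/mol. The blind forecast of 22.0 kcal/mol for the barrier in electronic energy above the complex of the two partners at B3LYP-D3(BJ)/def2-SVP in the gas phase lies 9.2 kcal/mol under the calculated value.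

The last point to read lies on the far side of the saddle point, and the atom to watch there is H1, between B1 and C7. 98% into the stretch of the path in which the bonds change, the electronic energy at B3LYP-D3(BJ)/def2-SVP in the gas phase stands at 25.0 kcal/mol below the complex of the two partners; C6-B1 is 1.54 Å long (bond order 0.95), C7-H1 is 1.11 Å long (0.89), B1-H1 is 2.08 Å long (0.03). The point at 98% of that stretch is not the path's end: its energy stands 32.4 kcal/mol above the minimum at the product end of the path. The step as a whole has a reaction energy in electronic energy between the minima at the two ends of the path at B3LYP-D3(BJ)/def2-SVP in the gas phase that comes to -57.4 kcal/mol.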